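`CO[C@@H:2]1[CH2:1][CH:8]=[N:4]1`

A methoxy group sits on C2 in `CO[C@@H:2]1[CH2:1][CH:8]=[N:4]1>>CO/[CH:2]=[N:4]/[CH:8]=[CH2:1]`. The step drawn here, read from left to right, is a four-electron ring opening of a 1-azetine. The reactant `CO[C@@H:2]1[CH2:1][CH:8]=[N:4]1` is a four-membered ring of three carbons and one nitrogen. C2 bears the methoxy group through its oxygen, along with one hydrogen, and is the single stereocentre as drawn. Its two ring neighbours are C1 and N4. C1 is a methylene carbon with two hydrogens, and it links C2 to C8. C8 carries one hydrogen and is joined to N4 by the one double bond of the ring. N4 bears neither hydrogen nor substituent: its two ring bonds run to C8 and C2, one double and one single. C2 and C8 are not bonded to each other, though both are bonded to C1 and to N4. The reacting atoms are the four ring atoms C1, C2, N4 and C8. The oxygen and the methyl carbon of the methoxy group keep their bonds as drawn, every hydrogen stays on its carbon, and reactant and product are isomers. One bond breaks: C1-C2, the single bond between the methylene carbon and the carbon that bears the methoxy group. C1-C8 rises to a double bond. N4-C2 rises to a double bond. C8-N4 drops to a single bond. The ring and the stereocentre at C2 are gone in the product `[CH2:1]=[CH:8]/[N:4]=[CH:2]/OC`. It is an open chain with a methylene end at C1, and the C8-N4 single bond stands between its two double bonds. B3LYP-D3(BJ)/def2-SVP, gas phase, for energies, geometries and harmonic frequencies alike; in this class one molecule passes through the saddle point, and both barriers count from the reactant at its lowest located minimum. Zero-point energy is what a molecule's vibrations keep at absolute zero; a barrier takes in its change from starting point to saddle point. A correction of -1.3 kcal/mol leads from 21.6 kcal/mol in electronic energy to 20.3 kcal/mol with zero-point energy. Over 329 counted reactions of the class: a median of -1.8 kcal/mol, -2.1 kcal/mol to -1.5 kcal/mol for four in five. What to try on a further reaction of the class: take off 1.8 kcal/mol, allow a margin of 0.3 kcal/mol; at least four cases in five stayed inside that. What the median correction gives here, 19.8 kcal/mol, misses the computed 20.3 kcal/mol by 0.5 kcal/mol: outside the margin.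

How often such an estimate holds was counted on some computed cases of the class; for further cases it may hold less often.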